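Could you walk me through how these two molecules become one ring?

Gladly, and let us begin with the drawing: `CCOC(=O)[C:7]#[N+:9][O-:8].c1coc([C:4]#[N:1])n1>>CCOC(=O)[c:7]1[n:9][o:8][c:4](-c2ncco2)[n:1]1`. On the left, C7 carries the ethyl ester group and is triply bonded to N9, which bears the positive formal charge. N9 in turn holds O8, which bears the negative one. In the other molecule, C4 is triply bonded to N1, and C4 also holds a carbon of a ring. That ring has five members, and the carbon in question stands between the ring oxygen and the ring nitrogen.

Compare the two sides of the arrow and you can read off that two bonds form, C7-N1 and O8-C4. The new ring runs from C7 through N9, O8, C4 and N1 and back to C7. The ester group stays on C7, and the old ring stays on C4. Two triple bonds stand on the left, C7-N9 and N1-C4; on the right each of them is a bond inside the new ring. Neither N9 nor O8 carries a formal charge there.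

The step drawn here, read from left to right, is a 1,3-dipolar cycloaddition of a nitrile oxide to a cyano group.

For the numbers that come now, the level is B3LYP-D3(BJ)/def2-SVP in the gas phase, the energies are given in electronic energy and a barrier is counted from the complex of the two partners, unless something else is named. Also, bond orders are Wiberg bond orders in the IAO basis. Take C7-N1 and O8-C4 as the two bonds to watch along the path. 1% of the way along the stretch of the path in which the bonds change, the electronic energy at B3LYP-D3(BJ)/def2-SVP in the gas phase lies 12.0 kcal/mol above the complex of the two partners; C7-N1 measures 2.34 Å (bond order 0.08), O8-C4 measures 2.63 Å (0.05).

Where does the transition state lie? The transition state comes at 29% of the stretch of the path in which the bonds change.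

How high is the barrier to it? The calculation finds a barrier of 18.0 kcal/mol in electronic energy above the complex of the two partners at B3LYP-D3(BJ)/def2-SVP in the gas phase. Beside it stands a barrier of 20.0 kcal/mol in electronic energy above the complex of the two partners at ωB97M-V/def2-TZVP//B3LYP-D3(BJ)/def2-SVP in the gas phase.

How far have the two forming bonds changed at the transition state? At the transition state the two forming bonds stand, on average, at 21% of their change in bond order; under 40% counts as early and over 60% as late, so it is early; the per cent of the stretch measures something else, the place on the way.

And do C7-N1 and O8-C4 change together or one after the other? Along the path O8-C4 lags behind C7-N1. In numbers, C7-N1 reaches half of its change at 43% of the stretch of the path in which the bonds change, and O8-C4 reaches half of its change at 70% of that stretch. The path runs in one stage.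

Look again at C7-N1 and O8-C4. 100% of the way along the stretch of the path in which the bonds change, the electronic energy at B3LYP-D3(BJ)/def2-SVP in the gas phase lies 37.0 kcal/mol below the complex of the two partners; C7-N1 measures 1.40 Å (bond order 1.20), O8-C4 measures 1.43 Å (1.05). The path goes on beyond the point at 100% of that stretch: the energy there is still 10.3 kcal/mol above the minimum at the product end of the path. The step as a whole carries a -47.3 kcal/mol reaction energy in electronic energy between the minima at the two ends of the path at B3LYP-D3(BJ)/def2-SVP in the gas phase.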